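The forecaster began from the reaction as drawn: `Clc1ccc(/[CH:1]=[S+:4]/[O-:8])cc1.c1csc([C:2]#[CH:3])c1>>Clc1ccc([C@@H:1]2[S:4][O:8][C:2](c3cccs3)=[CH:3]2)cc1`. As drawn, from left to right, this step is a 1,3-dipolar cycloaddition of a sulfine (a thiocarbonyl oxide) to an alkyne. Partner A is `[O-:8]/[S+:4]=[CH:1]/c1ccc(Cl)cc1`, which bears C1, S4 and O8, and partner B is `[CH:3]#[C:2]c1cccs1`, which bears C2 and C3. In partner A, C1 bears the chlorophenyl ring and is doubly bonded to S4, which carries the formal positive charge, while O8 on S4 carries the formal negative charge. In partner B, C2 bears the thienyl ring and is triply bonded to C3, the terminal carbon with its hydrogen. Two bonds form, C1-C3 and O8-C2. The C1-S4 bond drops to a single bond, and the C3-C2 bond drops to a double bond. The product contains a ring of five atoms: C1, S4, O8, C2 and C3.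

The forecaster reasoned that polarity should decide which ends meet. It thought C1 was the electrophilic end of the dipole because the neighbouring sulfur bore the formal positive charge. It judged O8 to be the nucleophilic end. The forecaster reasoned that the terminal carbon C3 was the more exposed and more nucleophilic alkyne carbon. It argued that conjugation with the thienyl group made C2 the better acceptor. The forecaster concluded that the interaction between C1 and C3 should dominate, and that this bond should be the more advanced one at the transition state. The C1-C3 distance was therefore expected to be the shorter one, and the O8-C2 distance was expected to be the longer one. The forecaster reasoned that alkynes were poorer partners for a dipole than alkenes because the reacting pi bond was stiffer. It also thought that aryl conjugation made the sulfine a relatively stabilized dipole. The forecaster inferred a figure for the barrier from these two points. It argued that a strongly exothermic step should gain two sigma bonds while losing only pi bonding. It concluded that the transition state should come early, with both forming bonds still long.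

The calculation takes up the same questions in turn, beginning with the two distances. The optimised structure has C1-C3 at 2.06 Å at the transition state. The forecast of 2.18 Å for C1-C3 is 0.12 Å longer than the calculated value and counts as a hit. On the oxygen side, the same structure has O8-C2 at 2.42 Å. The forecast of 2.32 Å for O8-C2 is 0.10 Å shorter than the calculated value and counts as a hit. The ring closes with C1-C3 at 1.51 Å at the product end of the path and O8-C2 at 1.37 Å.

Bond orders describe the same structure in another way. The bond orders are of Wiberg's kind, in the IAO basis and the charges are IAO charges, at B3LYP-D3(BJ)/def2-SVP. The forming bonds stand at a C1-C3 bond order of 0.42 at the transition state and an O8-C2 bond order of 0.20. The bonds already present in the partners stand at a C1-S4 bond order of 1.23, a C3-C2 bond order of 2.35 and an O8-S4 bond order of 1.17. C1-C3 has covered 42% of the way to its product bond order, and O8-C2 has covered 19% of the way to its product bond order. The two forming bonds have made 30% of their change in bond order on average. The blind forecast that the transition state would be early holds: the saddle point is early.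

The frontier orbitals of the two partners are the next question. Partner A has the HOMO of partner A at -6.3 eV at B3LYP-D3(BJ)/def2-SVP and the LUMO of partner A at -2.8 eV at B3LYP-D3(BJ)/def2-SVP. Partner B has the HOMO of partner B at -6.3 eV at B3LYP-D3(BJ)/def2-SVP and the LUMO of partner B at -1.3 eV at B3LYP-D3(BJ)/def2-SVP. The gap from the HOMO of partner B to the LUMO of partner A at B3LYP-D3(BJ)/def2-SVP, 3.5 eV, is smaller than the gap from the HOMO of partner A to the LUMO of partner B at B3LYP-D3(BJ)/def2-SVP, 5.0 eV. How the electrons are shared between the partners comes next. Partner B has given up 0.09 e of charge at the transition state, and partner A has taken up 0.09 e of charge at the transition state.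

The energies come last. What follows is electronic energy at ωB97M-V/def2-TZVP on geometries from B3LYP-D3(BJ)/def2-SVP in the gas phase wherever nothing else is named, with each barrier counted from the separated molecules. Closing the ring from the two partners gives a reaction energy of -53.3 kcal/mol in electronic energy between the separate, relaxed molecules of the two sides at ωB97M-V/def2-TZVP//B3LYP-D3(BJ)/def2-SVP in the gas phase. For the barrier itself, keeping the structures of the saddle point and of the minima on both sides as B3LYP-D3(BJ)/def2-SVP gave them, the barrier in electronic energy above the separated molecules in the gas phase is 8.0 kcal/mol at B3LYP-D3(BJ)/def2-SVP, 7.3 kcal/mol at B3LYP-D3(BJ)/6-31G(d), 13.3 kcal/mol at ωB97X-D/def2-SVP, 20.3 kcal/mol at ωB97X-D/def2-TZVP and 17.9 kcal/mol at ωB97M-V/def2-TZVP. The blind forecast of 19.0 kcal/mol for the barrier in electronic energy above the separated molecules at ωB97M-V/def2-TZVP//B3LYP-D3(BJ)/def2-SVP in the gas phase lies 1.1 kcal/mol over the calculated value and counts as a hit.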